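What sits on the reacting atoms here? You can read it straight off the drawing: `COc1ccc([C:1]#[N+:2][N-:3][C:9](OC)=[O:4])cc1>>COc1ccc(-[c:1]2[o:4][c:9](OC)[n:3][n:2]2)cc1`. C1 carries an aryl ring with a methoxy group para to it, and N3 carries a methoxycarbonyl group, whose carbon is C9 and whose carbonyl oxygen is O4. The step drawn here, read from left to right, is a ring closure of an N-acyl nitrile imine to a 1,3,4-oxadiazole. The ring closes through the carbonyl oxygen of the alkoxycarbonyl group on nitrogen, not through that group's alkoxy oxygen. How are these atoms joined in the reactant? C1 is triply bonded to N2, which bears a formal positive charge. N2 is singly bonded to N3, which bears a formal negative charge. N3 is singly bonded to C9, and C9 is double bonded to O4 and singly bonded to the methoxy oxygen, so C1 and O4 stand at the two ends of a chain of five atoms. Which bond has to form? C1-O4 forms, and it closes that chain into a five-membered ring. And the other bonds of the chain? C1-N2 drops from a triple to a double bond. C9-O4 drops to a single bond, and N3-C9 rises to a double bond. In the product, `COc1ccc(-[c:1]2[n:2][n:3][c:9](OC)[o:4]2)cc1`, you find no formal charge on N2 or N3, and O4 now bridges C1 and C9. Counted from the reactant at its lowest located minimum: electronic energies, gas phase, geometries from B3LYP-D3(BJ)/def2-SVP throughout. 13.0 kcal/mol at M06-2X/def2-TZVP, 9.2 kcal/mol at ωB97M-V/def2-TZVP: this step's barrier moves by -3.8 kcal/mol between the two. The class's own record, 102 steps computed alike: a median move of -3.2 kcal/mol, eight of ten from -3.6 kcal/mol to -3.1 kcal/mol: this step lies under the lower end of that span. Add the class's median to a barrier at M06-2X/def2-TZVP: in eight of ten or more of these steps the sum lay within 0.4 kcal/mol of the barrier at ωB97M-V/def2-TZVP; on a next step of the class allow for as much. This step's own two misses: 3.8 kcal/mol with nothing added, 0.6 kcal/mol with the median added (9.8 kcal/mol against 9.2 kcal/mol); the second is outside the allowance. The 102 steps counted include this step.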